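The forecaster thought first about the two bonds that break in this step: `O=[N+]([O-])c1cccc([C@H:5]2[CH:4]=[CH:6][CH2:9][S@@:7](=O)[O:3]2)c1>>O=[N+]([O-])c1cccc(/[CH:5]=[CH:4]/[CH:6]=[CH2:9])c1.O=[S:7]=[O:3]`. The step drawn here, read from left to right, is a retro-hetero-Diels-Alder loss of sulfur dioxide from a sultine to a diene. The ring of the sultine holds six atoms: C5, C4, C6, C9, S7 and O3. C5 carries the aryl ring and is bonded to O3, and the nitro group stands meta to C5 on that aryl ring. C9 is a methylene carbon bonded to S7, and C4 and C6 share the ring double bond. On the way to the products, C5-O3 and C9-S7 break, C4-C5 and C9-C6 rise to double bonds, C6-C4 drops to a single bond, and O3-S7 rises to a double bond. The two fragments are the aryl-substituted diene and sulfur dioxide.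

The forecaster judged the two breaking bonds very different. The forecaster reasoned that C5-O3 joined oxygen to a benzylic, allylic carbon. It expected the aryl group on C5 to stabilise partial positive character at that carbon as the bond lengthened. It expected considerable stretching of C5-O3 at the transition state. The forecaster judged C9-S7 weaker and less polarised, and it reasoned that carbon-sulfur bonds start out long. It expected appreciable stretching of that bond on its own scale, somewhat less than for C5-O3. For the energy, the forecaster reasoned that loss of sulfur dioxide from a sultine should be facile. It expected a strong thermodynamic pull from a conjugated diene attached to the aryl ring. The forecaster thought the meta nitro group would have a modest effect on the benzylic centre. The forecaster inferred its value for the barrier from these points. The forecaster concluded that both bonds would be considerably extended, and it pictured a central transition state.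

How high is the climb? For the energies, unless something else is named, an energy here is an electronic energy at ωB97M-V/def2-TZVP on geometries from B3LYP-D3(BJ)/def2-SVP in the gas phase, and a barrier is counted from the reactant at its lowest located minimum. The calculation gives the step a barrier in electronic energy above the reactant at its lowest located minimum at ωB97M-V/def2-TZVP//B3LYP-D3(BJ)/def2-SVP in the gas phase that comes to 20.7 kcal/mol. The blind forecast of 27.0 kcal/mol for the barrier in electronic energy above the reactant at its lowest located minimum at ωB97M-V/def2-TZVP//B3LYP-D3(BJ)/def2-SVP in the gas phase lies 6.3 kcal/mol over the calculated value. For the whole step, the two sides stand apart by a 5.5 kcal/mol reaction energy in electronic energy between the separate, relaxed molecules of the two sides at ωB97M-V/def2-TZVP//B3LYP-D3(BJ)/def2-SVP in the gas phase.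

What does the saddle point look like? Its reacting atoms form a ring of six atoms, and the shape is endo. The optimised structure has a single imaginary frequency of 347i cm-1, and along the path the bonds change in one stage. At the benzylic carbon, the path shows a C5-O3 distance of 1.45 Å at the reactant end of the path and a C5-O3 distance of 1.96 Å at the transition state. The forecast of 2.10 Å for C5-O3 is 0.14 Å longer than the calculated value and counts as a hit. At the methylene end, the path shows a C9-S7 distance of 1.85 Å at the reactant end of the path and a C9-S7 distance of 2.20 Å at the transition state. The forecast of 2.40 Å for C9-S7 is 0.20 Å longer than the calculated value.

How far have the bonds come at that point? Here the charges are IAO charges and the bond orders are of Wiberg's kind, in the IAO basis, at B3LYP-D3(BJ)/def2-SVP. The bond order of C9-S7 at the transition state, 0.47, is larger than that of C5-O3, 0.41. Around the ring, the saddle point carries C9-C6 with a bond order of 1.31 at the transition state, C4-C5 with a bond order of 1.32 and C6-C4 with a bond order of 1.52. The departing sulfur dioxide unit has O3-S7 with a bond order of 1.07. Where does the motion of the imaginary mode lie? Of the stretching of the two breaking bonds in the imaginary mode, C5-O3 makes up 69%. In terms of progress, C9-S7 stands at 47% of its change in bond order at the transition state, and C5-O3 stands at 56% of its change in bond order. The calculation also assigns the step a synchronicity of 0.90 at the transition state. The two breaking bonds have made 52% of their change in bond order on average at the transition state. The blind forecast that the transition state would be central holds: the transition state is central.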